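A: Start at the reactant end, with the reaction as drawn: `C[C-:3]([CH:4]=[CH2:2])[N+:5]#[C:1]c1cccc(F)c1>>C[C:3]1=[CH:4][CH2:2][C:1](c2cccc(F)c2)=[N:5]1`.

B: Read the left side for me. Which atoms carry the formal charges?

A: C3 carries the negative charge and N5 the positive one. C3 also bears a methyl group. The chain runs C2, C4, C3, N5, C1: C2 is the methylene end of the vinyl group, C4 is its inner carbon, and C1 bears the fluorophenyl group.

B: And the right side?

A: The two ends of that chain are joined. The product as drawn holds a five-membered ring of one nitrogen and four carbons, and it carries no formal charges. The methyl group and the fluorophenyl group both stay on the ring.

B: Which bonds change in the drawing?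

A: C1-C2 forms, and that closes the ring. C3-C4 rises to a double bond. C4-C2 drops to a single bond. C1-N5 drops from a triple to a double bond. C3-N5 is drawn single on both sides. As drawn, from left to right, this step is a 1,5-electrocyclisation of a C-vinyl nitrile ylide.

B: What do the energies and bond orders in this discussion refer to?

A: What follows is electronic energy at B3LYP-D3(BJ)/def2-SVP in the gas phase, with each barrier counted from the minimum at the reactant end of the path, wherever nothing else is named. The bond orders are of Wiberg's kind, in the IAO basis and the charges are IAO charges.

B: Then follow the atoms C1 and C2. How far apart are they on the climb?

A: 24% into the stretch of the path in which the bonds change, the electronic energy at B3LYP-D3(BJ)/def2-SVP in the gas phase stands at 9.7 kcal/mol above the minimum at the reactant end of the path; C1-C2 is 2.55 Å long (bond order 0.24).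

B: Where does the transition state lie?

A: 32% of the stretch of the path in which the bonds change lies before the transition state.

B: How high is it?

A: The calculation gives a barrier that comes to 10.1 kcal/mol above the minimum at the reactant end of the path, in electronic energy at B3LYP-D3(BJ)/def2-SVP in the gas phase. Beside it stands a barrier that comes to 8.2 kcal/mol above the minimum at the reactant end of the path, in electronic energy at ωB97M-V/def2-TZVP//B3LYP-D3(BJ)/def2-SVP in the gas phase.

B: How far has the bond change come at the transition state?

A: Judged by how far the bond change has come at the transition state, 24% (under 40% early, over 60% late), the transition state is early; the per cent of the stretch says where it lies on the way, which is another measure. The path runs in one stage.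

B: Where along the stretch does C1-C2 reach the middle of its change?

A: C1-C2 is half changed at 51% of the stretch of the path in which the bonds change.

B: And C1-C2 on the descent?

A: 73% into the stretch of the path in which the bonds change, the electronic energy at B3LYP-D3(BJ)/def2-SVP in the gas phase stands at 8.4 kcal/mol below the minimum at the reactant end of the path; C1-C2 is 1.96 Å long (bond order 0.79). At 73% of that stretch the path is not yet at its end: the energy there lies 37.5 kcal/mol above the minimum at the product end of the path. The whole step has a reaction energy of -45.9 kcal/mol between the minima at the two ends of the path, in electronic energy at B3LYP-D3(BJ)/def2-SVP in the gas phase. With the geometries unchanged, a better level, ωB97M-V/def2-TZVP, gives this step a reaction energy of -53.7 kcal/mol.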